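Let us start at the whiteboard with what the forecaster has in hand: the two structures, the bonds that change, the level and the medium. What it lacks is every number of the calculation, so it has no barrier, no length and no charge to lean on. We write the step as drawn: `O=c1o[cH:7][cH:2][cH:5][cH:9]1.C1CC1[CH:4]=[CH2:6]>>O=C1O[C@H:7]2[CH:2]=[CH:5][C@@H:9]1[CH2:6][C@H:4]2C1CC1`. As drawn, from left to right, this step is a Diels-Alder reaction of a 2-pyrone with an alkene. Partner A is `O=c1[cH:9][cH:5][cH:2][cH:7]o1`, which bears C2, C5, C7 and C9, and partner B is `[CH2:6]=[CH:4]C1CC1`, which bears C4 and C6.

Let us read the drawing before anything else. C7 bears the ring oxygen, C9 stands next to the carbonyl carbon, C4 bears the cyclopropyl group and C6 is a methylene end. Two bonds form, C9-C6 and C7-C4. C5-C2 rises to a double bond, while C2-C7, C9-C5 and C6-C4 each drop to a single bond.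

Now we follow the forecaster's thinking. The forecaster reasoned that the carbonyl would make the diene of the ring electron-poor. It thought the cyclopropyl group would act as a mild donor, so that the alkene would be the electron-richer partner and C6 its more nucleophilic end. It mistook C9, in fact the electron-richer end of the diene, for the most electron-deficient position of the ring, and on that premise it expected C9-C6 to be the more advanced and shorter bond. The forecaster wrongly assumed that C7, really the electron-poor end of the diene, would already be electron rich beside its oxygen, and so it expected C7-C4 to be noticeably longer. The loss of delocalization in the ring should raise the barrier, and the donor and the polarity that the forecaster took to be favourable should lower it. The forecaster expected an exothermic reaction, and it concluded that the transition state would be central.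

Now we turn to the calculation, and geometry comes first. The saddle point carries a single imaginary frequency of 509i cm-1. The path runs in one stage, and along the path C9-C6 and C7-C4 change together. The optimised structure has C9-C6 at 2.21 Å at the transition state. The forecast of 2.15 Å for C9-C6 came out 0.06 Å too short, which counts as a hit. At the oxygen end of the diene, the computed structure has C7-C4 at 2.20 Å. The forecast of 2.35 Å for C7-C4 came out 0.15 Å too long, which counts as a hit. Set beside each other, C9-C6 at the transition state, 2.21 Å, and C7-C4, 2.20 Å, are about the same. For scale, the finished bonds stand at C9-C6 at 1.56 Å at the product end of the path and C7-C4 at 1.55 Å. In the imaginary mode, of the stretching of the two forming bonds in the imaginary mode, C9-C6 makes up 46%.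

To follow the bonds themselves we need a convention: the charges are IAO charges and the bond orders are of Wiberg's kind, in the IAO basis, at B3LYP-D3(BJ)/def2-SVP. The bond order of C9-C6 at the transition state, 0.39, and that of C7-C4, 0.38, are about the same. On average the two forming bonds stand at 40% of their change in bond order at the transition state. On the question of where the saddle point sits along the path, the blind forecast that the transition state would be central does not hold: the transition state is early. At the transition state, C9-C6 and C7-C4 are about equally far along. Inside the ring we find a bond order of 1.49 for C5-C2 at the transition state, a bond order of 1.35 for C9-C5 and a bond order of 1.35 for C2-C7. Over on the alkene, the calculation has a bond order of 1.46 for C6-C4.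

Then come the charges on the four reacting carbons, each beside its value at the reactant end. C9 carries -0.21 e on C9 at the reactant end of the path and then -0.18 e on C9 at the transition state. On C6 we read -0.31 e on C6 at the reactant end of the path and then -0.27 e on C6 at the transition state. C7 shows 0.11 e on C7 at the reactant end of the path and then 0.08 e on C7 at the transition state. C4 has -0.11 e on C4 at the reactant end of the path and then -0.13 e on C4 at the transition state.

Next we put the frontier orbitals on the board, partner by partner. Partner A has the HOMO of partner A at -6.7 eV at B3LYP-D3(BJ)/def2-SVP and the LUMO of partner A at -1.9 eV at B3LYP-D3(BJ)/def2-SVP. Partner B has the HOMO of partner B at -6.6 eV at B3LYP-D3(BJ)/def2-SVP and the LUMO of partner B at 0.4 eV at B3LYP-D3(BJ)/def2-SVP. Across the two partners, the gap from the HOMO of partner B to the LUMO of partner A at B3LYP-D3(BJ)/def2-SVP, 4.7 eV, is smaller than the gap from the HOMO of partner A to the LUMO of partner B at B3LYP-D3(BJ)/def2-SVP, 7.1 eV.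

That leaves the energies, and we fix the convention before writing any down: the level is ωB97M-V/def2-TZVP//B3LYP-D3(BJ)/def2-SVP in the gas phase and the energies are given in electronic energy, unless something else is named; a barrier is counted from the complex of the two partners. For the step as a whole we note a reaction energy of -25.6 kcal/mol in electronic energy between the minima at the two ends of the path at ωB97M-V/def2-TZVP//B3LYP-D3(BJ)/def2-SVP in the gas phase. Now the height of the climb. The calculation gives a barrier of 26.4 kcal/mol in electronic energy above the complex of the two partners at ωB97M-V/def2-TZVP//B3LYP-D3(BJ)/def2-SVP in the gas phase. The blind forecast of 24.0 kcal/mol for the barrier in electronic energy above the complex of the two partners at ωB97M-V/def2-TZVP//B3LYP-D3(BJ)/def2-SVP in the gas phase came out 2.4 kcal/mol too low.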